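The reactant `C[N:7](/[N:9]=[CH:5]\N)[CH3:4]` carries two methyl groups on the amino nitrogen N7, and one of them is C4. N7 is bonded to N9, the nitrogen that is drawn with a double bond to the carbon C5. C5 bears one hydrogen and a terminal amino group. In the product `C[N-:7][N:9]([CH:5]=[NH2+])[CH3:4]` the methyl carbon C4 sits on N9. N7 keeps one methyl group and is drawn with a formal negative charge, and the terminal nitrogen is drawn with a double bond to C5 and a formal positive charge. Two bonds therefore change between the two drawings: C4-N9 forms and C4-N7 breaks. In the same comparison C5-N9 drops to a single bond. The nitrogen-nitrogen bond is drawn single on both sides, so C4, N7 and N9 make up a ring of three atoms at the transition state.

What would one expect from these drawings alone? The forecaster reasoned that the product separates charge and that such a separation should be costly without a surrounding medium. It reasoned that N9 has a lone pair and a double bond in the reactant, so the methyl group would have to be pushed onto it against repulsion. The forecaster argued that N7 would have to accept a whole negative charge as the methyl group departs. On both counts the barrier was expected to be high and the transition state late. The forecaster pictured a methyl carbon that would bridge the two nitrogens with two stretched partial bonds. For a late transition state it expected C4-N7 to be the longer of the two. The forecaster inferred that the stretched breaking bond would have given up much of its bond order, while the forming bond would have taken up only a small share. The forecaster concluded that C4-N7 should be further along than C4-N9.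

The geometry of the saddle point comes next, and the calculation gives lengths of 1.82 Å for C4-N9 and 2.01 Å for C4-N7 at the transition state. On the forming bond: the forecast of 2.02 Å for C4-N9 is 0.20 Å longer than the calculated value. On the breaking bond: the forecast of 2.12 Å for C4-N7 is 0.11 Å longer than the calculated value and counts as a hit. How far has each bond come there? For that question, the charges are IAO charges and the bond orders are of Wiberg's kind, in the IAO basis, at B3LYP-D3(BJ)/def2-SVP on the data set's geometries. The calculation gives a C4-N9 bond order of 0.53 at the transition state and a C4-N7 bond order of 0.41. As shares of the whole change, C4-N9 has made 54% of its change in bond order, and C4-N7 has made 62% of its change in bond order. On the two changing bonds: the blind forecast that C4-N7 would be further along than C4-N9 at the transition state has the numbers leaning in its favour: they put C4-N7 ahead, though not by enough on every measure for a firm call. The neighbouring bond shows a C5-N9 bond order of 1.52 at the transition state. Where does the negative charge sit in the three-membered ring? The calculation puts -0.37 e on N7, -0.21 e on C4 and -0.19 e on N9. On the place of the transition state between the two sides, the saddle point is central.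

How high is the barrier? For the energies, the level is B3LYP-D3/TZVP in the gas phase and the energies are given in electronic energy, unless something else is named; a barrier is counted from the reactant as the data set optimised it on its own. The saddle point and the energies, at B3LYP-D3/TZVP, come from the RGD1 data set, which assigned the saddle point to this reaction with a trained classifier and reports no path followed from it at a DFT level; ours, on the data set's geometries, are the bond orders and charges, at B3LYP-D3(BJ)/def2-SVP. For the methyl shift the calculation gives a barrier in electronic energy at B3LYP-D3/TZVP in the gas phase (above the reactant as the data set optimised it on its own) that comes to 84.9 kcal/mol. On the height: the blind forecast of 55.0 kcal/mol for the barrier in electronic energy at B3LYP-D3/TZVP in the gas phase (above the reactant as the data set optimised it on its own) lies 29.9 kcal/mol under the calculated value. For the two sides of the reaction the calculation gives a reaction energy in electronic energy at B3LYP-D3/TZVP in the gas phase (between the molecules of the two sides, each as the data set optimised it on its own) that comes to 25.7 kcal/mol. For the way back the calculation gives a reverse barrier in electronic energy at B3LYP-D3/TZVP in the gas phase (above the product as the data set optimised it on its own) that comes to 59.2 kcal/mol.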